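The bonds to be made and broken can be read off `[H]/[N:2]=[C:3]1/[CH:6]2[C:1]1(N)[CH:8]2C>>C/[CH:8]=[C:1](/N)[CH:6]=[C:3]=[NH:2]`. The steps classed with this one are steps that start from one molecule, taken from two public data sets and computed anew; they share one pattern of bonds with it: two carbon-carbon bonds break and two carbon-carbon single bonds become double bonds. Of a structure only the changing bonds, and which of them have an atom in common, decide on membership; 10 non-hydrogen atoms is the largest member's size.

C1-C3 breaks and C6-C8 breaks, and these two bonds lie opposite each other on the four-carbon rim of the starting molecule. That molecule is a bicyclobutane: C1, C3, C6 and C8 make two three-membered rings that share the edge C1-C6, one ring with C3 as its third atom and the other with C8. C1 is a bridgehead carbon and carries an amino group. C6, the other bridgehead, carries one hydrogen. C3 is a bridge carbon and also an imine carbon, double-bonded to N2, and N2 carries one hydrogen. C8, the other bridge carbon, carries a methyl group and one hydrogen.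

C1-C8 rises to a double bond and C6-C3 rises to a double bond. The product has no ring left. It is an open-chain ketenimine: C8 now bears its methyl group on an alkene carbon, C1 is an enamine carbon with the amino group, and C3 stands between two double bonds, one to C6 and one to N2.

In this class one molecule passes through the saddle point; its barriers here are measured from the minimum at the reactant end of the path, at B3LYP-D3(BJ)/def2-SVP, gas phase, on that level's own geometries and harmonic frequencies. Vibrations keep half a quantum each even at absolute zero: the zero-point energy; its change on the way to the saddle point goes into the barrier. With zero-point energy the barrier of this step reads 36.6 kcal/mol, in electronic energy 38.9 kcal/mol: they differ by the correction, -2.3 kcal/mol. Over 63 counted steps of the class: a median correction of -3.1 kcal/mol, -4.4 kcal/mol to -2.0 kcal/mol for four in five; this step's correction lies inside that range. An estimate for a further step of the class: its electronic barrier with 3.1 kcal/mol taken off, give or take 1.3 kcal/mol; at least four counted steps in five bear that out. 38.9 kcal/mol less 3.1 kcal/mol leaves 35.8 kcal/mol; computed: 36.6 kcal/mol; the gap, 0.8 kcal/mol, lies inside the margin.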